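A discussion of this case has to begin with what the forecaster could see and what it could not. It had the structures of both sides, the list of bonds that change, the level, the medium and the question put. What it lacked was every number of the calculation.

The reaction as drawn is `[NH:5]=[CH2:8].C/[CH:2]=[N:6]/[CH2:3]C>>C[C:2]#[N:6].C[CH2:3][CH2:8][NH2:5]`. Of the two reactants, partner A is `C/[CH:2]=[N:6]/[CH2:3]C`, which bears C2, C3, N6 and H2, and partner B is `[CH2:8]=[NH:5]`, which bears N5 and C8. Read from the structures, partner A carries a methyl group and H2 on C2 and an ethyl group on N6, and the methylene end of that ethyl group is C3. Partner B is a bare carbon-nitrogen double bond between C8 and N5. C8-C3 and N5-H2 form, while C3-N6 and H2-C2 break. C2-N6 rises to a triple bond and C8-N5 drops to a single bond. So one product holds the triple bond between C2 and N6, and the other is a three-carbon chain ending at N5, which now bears the former H2. At the transition state the reacting atoms form a ring of six atoms: C2, H2, N5, C8, C3 and N6.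

The forecaster pictured a cyclic transfer of H2 and the ethyl group to the two ends of partner B. The forecaster reasoned that alkyl groups migrate reluctantly in such transfers. It reasoned that C3 would have to pass through a trigonal and partially bonded arrangement between N6 and C8, and that overlap there would be poor beside that of a hydrogen shift. The hydrogen transfer from C2 to N5 would have to run in the same motion. The forecaster judged that a plain primary carbon at C3 offered no special help to the migration. The forecaster concluded that breaking two single bonds at once would be intrinsically costly despite the driving force of the new triple bond. The forecaster expected a stretched C3-N6 at the transition state and a still longer C8-C3. It reasoned that synchronous rupture of two bonds should place the transition state near the middle of the path.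

The height of the step is the first thing to settle. Energies are given in electronic energy at ωB97M-V/def2-TZVP//B3LYP-D3(BJ)/def2-SVP in the gas phase, unless something else is named, and a barrier is counted from the separated molecules. In the calculation, on the geometries optimised at B3LYP-D3(BJ)/def2-SVP, the saddle point's and those of the minima on both sides, the barrier in electronic energy above the separated molecules in the gas phase comes to 78.6 kcal/mol at B3LYP-D3(BJ)/def2-SVP, 88.2 kcal/mol at M06-2X/def2-TZVP and 89.8 kcal/mol at ωB97M-V/def2-TZVP. The blind forecast of 50.0 kcal/mol for the barrier in electronic energy above the separated molecules at ωB97M-V/def2-TZVP//B3LYP-D3(BJ)/def2-SVP in the gas phase was 39.8 kcal/mol too low.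

Across the whole step there is a reaction energy of -22.4 kcal/mol in electronic energy between the separate, relaxed molecules of the two sides at ωB97M-V/def2-TZVP//B3LYP-D3(BJ)/def2-SVP in the gas phase. The two partners can then be taken one at a time. The electronic distortion energy of partner B at B3LYP-D3(BJ)/def2-SVP in the gas phase, 6.0 kcal/mol, is smaller than that of partner A, 84.8 kcal/mol. Beside these distortions stands an electronic interaction energy of -12.1 kcal/mol between the two distorted partners at the transition state at B3LYP-D3(BJ)/def2-SVP in the gas phase. For the frontier orbitals, the gap from the HOMO of partner A to the LUMO of partner B at B3LYP-D3(BJ)/def2-SVP, 6.3 eV, is smaller than the gap from the HOMO of partner B to the LUMO of partner A at B3LYP-D3(BJ)/def2-SVP, 7.3 eV.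

The geometry of the saddle point comes next. The path has a single stage, and the saddle point has a single imaginary frequency of 1385i cm-1. The new carbon-carbon bond ends with C8-C3 measuring 1.53 Å at the product end of the path, and the optimised saddle point has C8-C3 measuring 2.34 Å at the transition state. The forecast of 2.20 Å for C8-C3 was 0.14 Å too short, which counts as a hit. For the bond that breaks, the computed path starts from C3-N6 measuring 1.45 Å at the reactant end of the path and reaches C3-N6 measuring 2.12 Å at the transition state. The forecast of 2.02 Å for C3-N6 was 0.10 Å too short, which counts as a hit. H2 stands between C2 and N5 with H2-C2 measuring 1.36 Å and N5-H2 measuring 1.27 Å. Now the motion along the reaction coordinate. H2-C2 makes up 50% of the stretching of the four forming and breaking bonds in the imaginary mode, and N5-H2 makes up 48% of the stretching of the four forming and breaking bonds in the imaginary mode. C8-C3 makes up 1% of the stretching of the four forming and breaking bonds in the imaginary mode, and C3-N6 makes up 0% of the stretching of the four forming and breaking bonds in the imaginary mode.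

By bond order is meant the Wiberg bond order in the IAO basis, at B3LYP-D3(BJ)/def2-SVP. The two forming bonds show a bond order of 0.35 for C8-C3 at the transition state and a bond order of 0.47 for N5-H2. The two breaking bonds show a bond order of 0.48 for C3-N6 and a bond order of 0.43 for H2-C2. The two bonds that change order show a bond order of 2.26 for C2-N6 and a bond order of 1.53 for C8-N5. C8-C3 has covered 35% of the way to its product bond order, and N5-H2 has covered 51% of the way to its product bond order. C3-N6 has covered 53% of the way to its product bond order, and H2-C2 has covered 53% of the way to its product bond order. The saddle point has a synchronicity of 0.91 at the transition state, and on average the four forming and breaking bonds stand at 48% of their change in bond order at the transition state. The blind forecast that the transition state would be central holds: the saddle point is central.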